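Eyes on the board, please. Which atoms carry the labels? Look at `C=C(C)[C:8](O)=[O:12].[H][H]>>C=C(C)[CH:8](O)[OH:12]`, our first reaction. C8 is the carbon of the carboxylic acid group, and O12 is the carbonyl oxygen on it, joined to C8 by a double bond. Ha and Hb are the pair of atoms of the hydrogen molecule, with nothing else attached to them. The remaining atoms of the acid carry no labels: the hydroxyl group on C8 and, next to C8, a carbon that bears a methyl group and a double bond to a methylene end. Now look at `O[CH:7]=[CH2:4].C[O:1][CH3:3]>>C[O:1][CH:7](O)[CH2:4][CH3:3]`, our second reaction. C7 is the carbon of the double bond that bears the hydroxyl group, and C4 is the methylene end of that same double bond. O1 is the oxygen of the ether, and C3 is one of the methyl carbons on O1. The other methyl carbon of the ether and the hydroxyl oxygen of the enol carry no labels.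

Take the acid and the hydrogen molecule and read off what changes. Hb goes to the carbon and Ha goes to the oxygen: C8-Hb forms, O12-Ha forms, and Ha-Hb breaks. C8-O12 drops to a single bond. At the end C8 carries two hydroxyl groups and the hydrogen Hb, and O12 has become a hydroxyl oxygen bearing Ha. The methyl group and the carbon-carbon double bond stand in the product just where they stood in the acid.

Turn to the enol and the ether. C3-O1 breaks, and the methyl group around C3 leaves the ether oxygen. C3-C4 forms, O1-C7 forms, and C7-C4 drops to a single bond. In the product C7 carries the hydroxyl group it had from the start, a methoxy group built on O1, and an ethyl group built from C4 and C3. Every bond between heavy atoms in that product is a single bond, and a chain of three carbons now runs through it.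

Where are the two alike? In each drawing a single bond is split, its two ends land on the two ends of a double bond, and that double bond becomes a single bond. They part in what is split and in what opens. The first reaction splits a bond between hydrogen atoms and opens a double bond between carbon and oxygen. The second reaction splits a bond between carbon and oxygen and opens a double bond between carbon and carbon. The new bonds of the first reaction each end at a hydrogen atom, while the new bonds of the second reaction join carbon to carbon and oxygen to carbon.

Now find the hydrogen atoms in each drawing. In the first reaction they sit on the methylene end, on the methyl group, on the hydroxyl oxygen and in the hydrogen molecule. In the second reaction they sit on both carbons of the double bond, on the hydroxyl oxygen and on the methyl groups of the ether. Across the second drawing each of them stays on the atom where it started. Across the first drawing the hydrogen atoms of the acid stay in place, and Ha and Hb are the pair that moves. In each reaction the reacting atoms form a ring of four atoms at the transition state.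

Lay the two drawings next to each other: one or more of the bonds that form or break in the first reaction end at a hydrogen atom, in the second reaction none does; both start from two molecules and end as one; the two are paired because their electronic barriers lie within 5.0 kcal/mol, their heavy atoms within three, they share no molecule and are not of one class.

All barriers here stand at ωB97M-V/def2-TZVP on geometries from B3LYP-D3(BJ)/def2-SVP in the gas phase; each barrier is counted from the separated molecules. Zero-point and thermal terms come from a frequency calculation at B3LYP-D3(BJ)/def2-SVP, at 298.15 K.

The barrier of the first reaction, kind by kind, in kcal/mol: 76.5 (electronic energy), 77.8 (with zero-point energy), 76.0 (enthalpy), 85.0 (free energy, harmonic, 1 atm), 82.9 (free energy, low modes after Grimme, 1 M).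

The barrier of the second reaction, kind by kind, in kcal/mol: 79.7 (electronic energy), 78.4 (with zero-point energy), 78.1 (enthalpy), 89.2 (free energy, harmonic, 1 atm), 87.5 (free energy, low modes after Grimme, 1 M).

At 298.15 K a move of the standard state from 1 atm to 1 M takes 1.9 kcal/mol (RT ln 24.46) off both free-energy barriers: two molecules become one saddle point in each reaction. The low modes' treatment after Grimme moves the first reaction's barrier by -0.2 and the second's by +0.2 kcal/mol in the last step, apart from the standard state.

In electronic energy the second reaction's barrier is the higher by 3.2 kcal/mol, in free energy (low modes after Grimme, 1 M) by 4.6 kcal/mol: the gap has grown by 1.4 kcal/mol. Zero-point energy changes the first reaction's barrier less the second's by +2.6, the step to enthalpy by -1.5, the step to free energy by -2.1 and the last step by -0.4 kcal/mol; a plus raises the first reaction's barrier against the second's. Of the four steps zero-point energy moves the gap most; among pairs of this kind (a hydrogen at the changing bonds in one reaction alone; both from two molecules to one) chosen as this one is, computed alike, in which one step leads at all, it is that step in 57 of every 100; what zero-point energy gives, the step to free energy takes back in part. Zero-point energy shifts the second reaction's barrier by -1.3 and the first reaction's by +1.3 kcal/mol; the lower of the two steps is the second reaction's.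

Ha-Hb is the one bond of the hydrogen molecule as drawn, and it breaks on the way to the product. Before anything changes the first reaction has seven bonds to hydrogen as drawn, the second ten. The first reaction has seven modes above 2,500 cm-1 in the two separate molecules and six at the saddle point; the second has ten and ten; in both the first count equals the number of bonds to hydrogen atoms; in the first reaction one bond to hydrogen breaks, Ha-Hb, and one such mode is missing at the saddle point; in the second reaction none breaks and none is missing.

The first reaction's zero-point step has -6.3 from the modes above 2,500 cm-1 and +7.6 kcal/mol from all other modes together, the second's +0.7 and -2.0 kcal/mol: the part of the modes above 2,500 cm-1 is the lower in the first reaction. What the modes above 2,500 cm-1 take in the first reaction, all other modes together more than give back. In 67 of 100 pairs of this kind the zero-point step is the lower where a hydrogen is among the atoms whose bonds form or break; in this pair it is the other way round; here every pair of the kind is counted, whichever step leads, and only the two zero-point steps are compared.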